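`CC(=O)[C:3]#[N+:6][O-:2].CC[C:8]#[CH:4]`

Student: Which atoms join when this nitrile oxide meets this alkyne, and what does each molecule turn into?

Tutor: Begin with the groups at the reacting atoms. An acetyl group sits on C3, the carbon of the nitrile oxide. C3 carries a triple bond to N6, which bears a formal positive charge, and O2 on N6 bears a formal negative charge. The alkyne has an ethyl group on C8 and a hydrogen on C4, its terminal carbon. Here is the step as drawn: `CC(=O)[C:3]#[N+:6][O-:2].CC[C:8]#[CH:4]>>CC[c:8]1[o:2][n:6][c:3](C(C)=O)[cH:4]1`.

The step drawn here, read from left to right, is a 1,3-dipolar cycloaddition of a nitrile oxide to an alkyne.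

Two open-chain molecules stand on the left, and one molecule with a ring of five atoms, an isoxazole, stands on the right. Two bonds are new on the product side: C3-C4 joins the nitrile oxide carbon to the terminal alkyne carbon, and O2-C8 joins the oxygen to the alkyne carbon with the ethyl group. No drawn bond is gone outright. C3-N6 and C4-C8 are triple bonds on the left, and in a Kekulé drawing of the ring each is a double bond. The formal charges on N6 and O2 are absent from the product. In the ring, C3 with its acetyl group lies beside N6, C8 with its ethyl group lies beside O2, and C4 with its hydrogen lies between C3 and C8.

A reaction energy is the difference between the separate, relaxed molecules of the two sides; the comparison is of electronic energies in the gas phase; both levels are run on one set of geometries, from B3LYP-D3(BJ)/def2-SVP. At B3LYP-D3(BJ)/def2-SVP this step's reaction energy is -85.9 kcal/mol; at B3LYP-D3(BJ)/def2-TZVP it is -80.1 kcal/mol: a shift of +5.8 kcal/mol. Among the 231 steps counted for this class, shifts run from +5.4 kcal/mol to +7.7 kcal/mol in eight cases of ten, with a median of +6.5 kcal/mol; among those counted, this step lies inside that span. With a further step of this class in hand, add 6.5 kcal/mol to the value at B3LYP-D3(BJ)/def2-SVP, and the result estimates that step's reaction energy at B3LYP-D3(BJ)/def2-TZVP, with a margin of 1.2 kcal/mol, that span's farthest reach from its median; such a margin covers the move from one level to the other and says nothing of the error left at the second. This step by the rule: -85.9 kcal/mol plus 6.5 kcal/mol comes to -79.4 kcal/mol, against -80.1 kcal/mol at B3LYP-D3(BJ)/def2-TZVP; the difference, 0.7 kcal/mol, is inside the margin.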